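The forecaster could see the two drawn molecules, the product, the list of bonds that change, and the level and medium; no energy, length or bond order of the calculation was available to it. As for the names, partner A is `CO[c:6]1[cH:7][cH:4]o[cH:3]1`, which bears C3, C4, C6 and C7, and partner B is `CO/[CH:2]=[CH:9]/C#N`, which bears C2 and C9. The drawn structures show a furan ring in partner A, with five ring atoms. C3 and C4 are the two carbons next to the ring oxygen, and C6 carries a methoxy group. In partner B, C2 carries a methoxy group and C9 a cyano group. C3-C2 forms and C4-C9 forms in the same step, giving an oxygen-bridged bicyclic product. C7-C6 rises to a double bond. C9-C2 drops to a single bond, as do C3-C6 and C4-C7. The reacting atoms form a ring of six atoms at the transition state, and the approach is endo.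

The forecaster reasoned that the methoxy group on C6 pushes electron density toward the neighbouring terminus C3. It reasoned that C3 should be the more nucleophilic end of partner A. In the forecaster's view the cyano group draws density toward C9, and the methoxy group on C2 was thought to donate in the same direction. The forecaster concluded that C2 would be the carbon that a nucleophile attacks. It therefore expected C3-C2 to be the shorter of the two forming bonds at the transition state, and it expected C4-C9 to be the longer one. On the barrier, the forecaster argued that partner A would pay for giving up the stabilisation of its ring. It thought that the methoxy group of partner B would blunt its acceptor strength, while the donor on partner A was expected to help. The forecaster judged that bond formation would be moderately advanced while the ring is partly dearomatised, so it expected a central transition state.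

Geometry comes before energy. In the optimised saddle point the bond at the terminus farther from the furan's methoxy group appears as C4-C9 measuring 2.44 Å at the transition state. The forecast of 2.45 Å for C4-C9 is 0.01 Å longer than the calculated value and counts as a hit. The other new bond is found as C3-C2 measuring 1.82 Å. For this distance, the forecast of 2.15 Å for C3-C2 is 0.33 Å longer than the calculated value.

The next question is how far the bonding has come, and a convention is needed: the bond orders are of Wiberg's kind, in the IAO basis and the charges are IAO charges, at B3LYP-D3(BJ)/def2-SVP. By this count C4-C9 has made 32% of its change in bond order at the transition state, and C3-C2 has made 67% of its change in bond order. Across both, the two forming bonds have made 49% of their change in bond order on average. On the position along the path: the blind forecast that the transition state would be central holds: the transition state is central.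

The height remains. By convention, barriers are counted from the separated molecules; unless something else is named they are given in electronic energy, in the gas phase, at ωB97M-V/def2-TZVP//B3LYP-D3(BJ)/def2-SVP. At the geometry level the calculation yields a barrier of 17.7 kcal/mol in electronic energy above the separated molecules at B3LYP-D3(BJ)/def2-SVP in the gas phase. The single-point refinement gives a barrier of 21.8 kcal/mol in electronic energy above the separated molecules at ωB97M-V/def2-TZVP//B3LYP-D3(BJ)/def2-SVP in the gas phase. Set against this value, the blind forecast of 18.0 kcal/mol for the barrier in electronic energy above the separated molecules at ωB97M-V/def2-TZVP//B3LYP-D3(BJ)/def2-SVP in the gas phase lies 3.8 kcal/mol under the calculated value.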